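What sits on the atoms that react? The reaction as drawn is `Cl[C:9]([CH:6]=[C:10]=[O:8])=[O:3].Cl[C:4]#[CH:2]>>Cl[c:9]1[cH:6][c:10](=[O:8])[cH:2][c:4](Cl)[o:3]1`. C9 carries a chlorine and is double-bonded to O3. C6 bears one hydrogen and joins C9 to C10, and C10 is double-bonded to O8. In the second molecule, a triple bond joins C4, which carries a chlorine, to C2, which carries a hydrogen. The step drawn here, read from left to right, is a [4+2] cycloaddition of an alpha-oxoketene with an alkyne to a 4H-pyran-4-one. Two bonds form, O3-C4 and C10-C2. The product `O=c1cc(Cl)oc(Cl)c1` holds a six-membered ring.

What should the height of the barrier depend on? The forecaster reasoned that the chlorine on C9 would make the four-atom unit from O3 to C10 more reactive. It thought the alkyne a stiff and weakly activated partner and the carbonyl oxygen a weak end for that unit. The forecaster concluded that the barrier would reflect both pulls. For the overall change, the forecaster reasoned that trading a carbon-oxygen pi bond and an alkyne pi bond for two new sigma bonds would release energy. It expected the passage from the cumulated ketene unit to a conjugated ring to add to that gain. The hetero component should temper the gain.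

Before any number, what is being counted? Barriers are counted from the separated molecules; unless something else is named they are given in electronic energy, in the gas phase, at ωB97M-V/def2-TZVP//B3LYP-D3(BJ)/def2-SVP. The calculation arrives at a barrier of 24.0 kcal/mol in electronic energy above the separated molecules at ωB97M-V/def2-TZVP//B3LYP-D3(BJ)/def2-SVP in the gas phase. The blind forecast of 24.0 kcal/mol for the barrier in electronic energy above the separated molecules at ωB97M-V/def2-TZVP//B3LYP-D3(BJ)/def2-SVP in the gas phase came out exactly right, which counts as a hit.

Is that the only figure worth asking for? Zero-point energy is the next question, and here the saddle point stands at a barrier of 24.6 kcal/mol in electronic energy with zero-point energy above the separated molecules at ωB97M-V/def2-TZVP//B3LYP-D3(BJ)/def2-SVP in the gas phase. For enthalpy, the value is a barrier of 24.0 kcal/mol in enthalpy above the separated molecules at ωB97M-V/def2-TZVP//B3LYP-D3(BJ)/def2-SVP in the gas phase. Free energy in its harmonic form brings a barrier of 35.3 kcal/mol in free energy (harmonic, 1 atm) above the separated molecules at ωB97M-V/def2-TZVP//B3LYP-D3(BJ)/def2-SVP in the gas phase. What happens when the low modes get their own treatment? That route yields a barrier of 35.9 kcal/mol in free energy (low modes after Grimme, 1 atm) above the separated molecules at ωB97M-V/def2-TZVP//B3LYP-D3(BJ)/def2-SVP in the gas phase.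

One choice remains open. The standard state of a free energy for dissolved species fixes a reference concentration in place of a reference gas pressure. The harmonic treatment on this footing comes to a barrier of 33.4 kcal/mol in free energy (harmonic, 1 M) above the separated molecules at ωB97M-V/def2-TZVP//B3LYP-D3(BJ)/def2-SVP in the gas phase. With the low modes handled as before, the figure is a barrier of 34.0 kcal/mol in free energy (low modes after Grimme, 1 M) above the separated molecules at ωB97M-V/def2-TZVP//B3LYP-D3(BJ)/def2-SVP in the gas phase.

Where does the step lead? The path shows a -49.1 kcal/mol reaction energy in electronic energy between the minima at the two ends of the path at ωB97M-V/def2-TZVP//B3LYP-D3(BJ)/def2-SVP in the gas phase. The geometry method shows a -52.0 kcal/mol reaction energy in electronic energy between the minima at the two ends of the path at B3LYP-D3(BJ)/def2-SVP in the gas phase. The two sides show a -51.1 kcal/mol reaction energy in electronic energy between the separate, relaxed molecules of the two sides at ωB97M-V/def2-TZVP//B3LYP-D3(BJ)/def2-SVP in the gas phase. The blind forecast of -46.0 kcal/mol for the reaction energy in electronic energy between the separate, relaxed molecules of the two sides at ωB97M-V/def2-TZVP//B3LYP-D3(BJ)/def2-SVP in the gas phase came out 5.1 kcal/mol too high.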